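In `C1C[C:9](=[O+:4][BH3-:1])CCO1>>C1C[CH:9]([O:4][BH2:1])CCO1`, one bond has to be made, H1-C9, and one has to be broken, B1-H1. As drawn, from left to right, this step is a hydride shift from boron to carbon in the Lewis adduct of a borane and a carbonyl compound. The reactant is built on a six-membered ring of five carbons and one oxygen, in which two methylene groups on either side separate C9 from the ring oxygen. C9 carries no hydrogen in the reactant: it is bonded to two ring carbons and, by a double bond, to O4. O4 bears a formal positive charge and is bonded to B1, which bears a formal negative charge and three hydrogens, H1 among them. H1 passes from B1 to C9, and C9-O4 drops to a single bond. The product has no formal charges: C9 bears the former H1 and O4, and B1 on O4 keeps two hydrogens. As its zero a barrier has the reactant at its lowest located minimum; barriers are told in electronic energy, at B3LYP-D3(BJ)/def2-SVP; the structures are the gas-phase ones throughout, and a solvent model is laid on them in single-point calculations. The barrier of this step is 19.2 kcal/mol in the gas phase, 21.5 kcal/mol in a conductor-like polarizable continuum model of acetonitrile; the shift with the change of medium is +2.3 kcal/mol. Taking the 257 counted steps of the class together, this change of medium moves the barrier by +2.8 kcal/mol in the median; +2.0 kcal/mol to +3.4 kcal/mol covers eight of ten steps; this step is one of the counted; it lies within that span. As for a further step of this class, to get the barrier in the conductor-like model of acetonitrile, add 2.8 kcal/mol to the one in the gas phase, plus or minus 0.8 kcal/mol, the farthest that the span runs from its median; the margin tells how well the one medium's barrier can stand in for the other's, nothing on the continuum model's accuracy. With this step's own numbers the rule reads 19.2 kcal/mol plus 2.8 kcal/mol, or 22.0 kcal/mol, beside 21.5 kcal/mol computed in the conductor-like model of acetonitrile, so that 0.5 kcal/mol lies between the two, inside the margin; had nothing been added, 2.3 kcal/mol would lie between the two.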